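A: Start with what sits where in `CCC[C:2]1=[CH:9][C@@:6](C)([C:1](=O)OC)[CH:4]=[CH:5]1`. The drawn ring has five carbons. C6 is its one saturated carbon, and it carries a methyl group and the ester group, whose carbonyl carbon is C1. C6 has two ring neighbours, C9 and C4. C9 is double-bonded to C2, and C2 bears the propyl group. C4 is double-bonded to C5, which carries a hydrogen and is joined to C2.

B: So the ester group stands on C6 with a ring carbon on either side. Where can C1 go?

A: To either neighbour of C6. One option is the shift towards the group: `CCC[C:2]1=[CH:9][C@@:6](C)([C:1](=O)OC)[CH:4]=[CH:5]1>>CCC[C:2]1=[CH:5][CH:4]=[C:6](C)[C@@H:9]1[C:1](=O)OC`. C1-C9 forms and C1-C6 breaks. C6-C4 rises to a double bond and C2-C5 rises to a double bond, while C9-C2 drops to a single bond and C5-C4 drops to a single bond. The ester group then stands on C9, between the propyl-bearing C2 and the methyl-bearing C6.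

B: And the other side?

A: That is the shift to the remote carbon: `CCC[C:2]1=[CH:9][C@@:6](C)([C:1](=O)OC)[CH:4]=[CH:5]1>>CCC[C:2]1=[CH:5][C@H:4]([C:1](=O)OC)[C:6](C)=[CH:9]1`. Here C1-C4 forms and C1-C6 breaks. C6-C9 rises to a double bond and C5-C2 rises to a double bond, while C4-C5 drops to a single bond and C2-C9 drops to a single bond. The ester group then stands on C4, with C6 on one side and C5 on the other.

B: The same bond is lost on both paths, and only the receiving carbon differs. What did the forecaster make of that from the structures alone?

A: The forecaster reasoned that the electronic picture would be nearly the same on the two paths. The forecaster argued that any difference would come from the substituents near the receiving carbon. At C9 the arriving ester group was expected to stand between the methyl on C6 and the propyl on C2. At C4 the propyl group was expected to stand one position further off. The forecaster expected that the shift to the remote carbon would have the lower barrier.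

B: Now the barriers.

A: Barriers are counted from the reactant at its lowest located minimum; unless something else is named they are given in electronic energy, in the gas phase, at ωB97M-V/def2-TZVP//B3LYP-D3(BJ)/def2-SVP. The blind forecast that the shift to the remote carbon path would have the lower barrier does not hold: the barrier in electronic energy above the reactant at its lowest located minimum at ωB97M-V/def2-TZVP//B3LYP-D3(BJ)/def2-SVP in the gas phase on the shift to the remote carbon path, 30.5 kcal/mol, and that on the shift towards the group path, 30.6 kcal/mol, are about the same.

B: Then look at the saddle points themselves. What do they show?

A: A note on terms: by bond order is meant the Wiberg bond order in the IAO basis, by charge the IAO charge, at B3LYP-D3(BJ)/def2-SVP. Towards the group, the optimised structure shows lengths of 1.84 Å for C1-C9 and 1.85 Å for C1-C6 at the transition state of the shift towards the group path. C1-C6 and C1-C9 are about equally far along at the transition state of the shift towards the group path. On the other side, the saddle point shows lengths of 1.87 Å for C1-C4 and 1.88 Å for C1-C6 at the transition state of the shift to the remote carbon path.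

B: And how far apart do the two barriers stand?

A: The barrier in electronic energy above the reactant at its lowest located minimum at ωB97M-V/def2-TZVP//B3LYP-D3(BJ)/def2-SVP in the gas phase of the shift towards the group path and that of the shift to the remote carbon path lie 0.1 kcal/mol apart, which counts as about the same. On these numbers, the shift to the remote carbon path and the shift towards the group path lie too close to name a winner.

B: Where do the saddle points lie along their paths?

A: The transition state is central in both paths.

B: What about the carbon that receives C1 in each case?

A: In the calculation, the two saddle points carry -0.16 e on C9 at the transition state of the shift towards the group path and -0.15 e on C4 at the transition state of the shift to the remote carbon path. For the atoms shared by the paths, the two paths are about the same in the C1-C6 distance, the charge on C1 and the charge on C6, all at the transition state.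

B: And the two products?

A: The reaction energy in electronic energy between the separate, relaxed molecules of the two sides at ωB97M-V/def2-TZVP//B3LYP-D3(BJ)/def2-SVP in the gas phase on the shift to the remote carbon path, -2.8 kcal/mol, and that on the shift towards the group path, -3.3 kcal/mol, are about the same.

B: One more look at the barriers, at the level that supplied the geometries?

A: The barrier in electronic energy above the reactant at its lowest located minimum at B3LYP-D3(BJ)/def2-SVP in the gas phase on the shift to the remote carbon path, 27.1 kcal/mol, and that on the shift towards the group path, 27.1 kcal/mol, are about the same.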